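`CN(C)[C:3]([S:7][CH2:9][CH:1]=[CH2:8])=[CH2:4]`

The bonds change within a ring of six atoms: C3, C4, C8, C1, C9 and S7. In `CN(C)[C:3]([S:7][CH2:9][CH:1]=[CH2:8])=[CH2:4]`, sulfur S7 links the allyl methylene C9 to the carbon C3, which also bears the dimethylamino group and the terminal methylene C4. To reach `CN(C)[C:3](=[S:7])[CH2:4][CH2:8][CH:1]=[CH2:9]`, C4-C8 forms and S7-C9 breaks. Around the ring, C3-S7 rises to a double bond and C9-C1 rises to a double bond, while C4-C3 drops to a single bond and C1-C8 drops to a single bond. At the transition state the six reacting atoms take the shape of a boat. How high does this saddle point lie, and how does the answer depend on the kind of energy quoted and on the point from which the count starts?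

A convention comes before any value: barriers are counted from the reactant at its lowest located minimum; unless something else is named they are given in electronic energy, in the gas phase, at ωB97M-V/def2-TZVP//B3LYP-D3(BJ)/def2-SVP. For the saddle point the calculation finds a barrier of 26.3 kcal/mol in electronic energy above the reactant at its lowest located minimum at ωB97M-V/def2-TZVP//B3LYP-D3(BJ)/def2-SVP in the gas phase.

The kinds of energy are now taken in turn. With the vibrational ground state included, going from electronic energy to electronic energy with zero-point energy at B3LYP-D3(BJ)/def2-SVP in the gas phase moves the barrier, counted from the reactant at its lowest located minimum, by 0.3 kcal/mol, which counts as about the same. Thermal terms come next: going from electronic energy to enthalpy at B3LYP-D3(BJ)/def2-SVP in the gas phase moves the barrier, counted from the reactant at its lowest located minimum, by 0.8 kcal/mol, which counts as about the same. The harmonic free energy is obtained as a barrier of 27.7 kcal/mol in free energy (harmonic, 1 atm) above the reactant at its lowest located minimum at ωB97M-V/def2-TZVP//B3LYP-D3(BJ)/def2-SVP in the gas phase. What does the treatment of the low modes do to this value? With that treatment the computed result is a barrier of 26.9 kcal/mol in free energy (low modes after Grimme, 1 atm) above the reactant at its lowest located minimum at ωB97M-V/def2-TZVP//B3LYP-D3(BJ)/def2-SVP in the gas phase. The standard state of a free energy for dissolved species is a fixed reference concentration of each solute, taken in place of the fixed reference pressure used for a gas. Here one molecule passes into one molecule, and the change of standard state leaves a barrier of 27.7 kcal/mol in free energy (harmonic, 1 M) above the reactant at its lowest located minimum at ωB97M-V/def2-TZVP//B3LYP-D3(BJ)/def2-SVP in the gas phase.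

There remains the starting point of the count. The reactant is a single molecule, yet the path that leads back from the saddle point ends in a minimum of its own, which is a second possible zero. Counted from there, the optimised structures yield a barrier of 26.0 kcal/mol in electronic energy above the minimum at the reactant end of the path at ωB97M-V/def2-TZVP//B3LYP-D3(BJ)/def2-SVP in the gas phase.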